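As drawn, `C1[C@@H]([N:1](Cc2ccccc2)CCCN1Cc1ccccc1)CO.[Br:8][CH2:7]C=C>>C=C[CH2:7][N@@+:1]1(Cc2ccccc2)CCCN(Cc2ccccc2)C[C@@H]1CO.[Br-:8]` gives N1 three carbon neighbours: a benzyl methylene, a ring methylene and the ring carbon that bears the hydroxymethyl group. C7 is a methylene carrying Br8 on one side and the vinyl group on the other. The seven-membered ring holds a further nitrogen with a benzyl group of its own, and the drawing shows that nitrogen unchanged. On the right of the arrow, N1 has a positive formal charge and four carbon neighbours, and bromine stands alone as bromide.

What happens here is a displacement of halide from an alkyl halide by a tertiary amine.

Two bonds change: N1-C7 forms and C7-Br8 breaks. The drawing gives no measure of either, and a sceptic has to ask for each in turn. What yardsticks are there? The allyl bromide has C7-Br8 at 1.96 Å at the reactant end of the path. For the new bond, the product has N1-C7 measuring 1.53 Å at the path's product end.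

What do the same two bonds measure at the transition state, where both are partly present? The optimised structure has N1-C7 at 2.00 Å and C7-Br8 at 2.61 Å at the transition state. Length is only one measure, though. How much bonding do those distances carry? Here bond orders (Wiberg) and charges were taken from GFN2-xTB. The calculation finds N1-C7 with a bond order of 0.36 at the saddle and C7-Br8 with a bond order of 0.42.

How do the three reacting atoms stand relative to one another around C7? The geometry has N1-C7-Br8 at 160° in the transition structure.

Charge is the next thing to check: which partner gives electrons, and which receives them? The substrate has given up charge at the saddle point, and the allyl bromide has taken up charge at the saddle point.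

One question remains open: how high is this step? For the energies, the measure is gas-phase electronic energy, from the separate molecules, except where stated. Both geometries and energies come from OrbMol v2, a neural network potential. The step carries a 19.4 kcal/mol barrier. The path was followed from a single starting conformer. The potential imitates ωB97M-V with def2-TZVPD.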